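The question is how far along its path the saddle point of the step `C[N:3]=[N+:8]=[N-:9].C/[CH:5]=[CH:4]/C=O>>C[N:3]1[N:8]=[N:9][C@H:5](C)[C@H:4]1C=O` lies, and where that places it among the steps of its class.

The groups at the reacting atoms can be read straight off these structures. N3 carries a methyl group and is bonded to N8, the central nitrogen of the azide, which bears the formal positive charge. N9, at the other end of that chain of three nitrogens, carries no substituent and bears the formal negative charge. In the second molecule the two reacting carbons are the two ends of the alkene. C5 carries a methyl group and one hydrogen. C4 carries one hydrogen and the aldehyde group, which places the carbonyl carbon directly next to C4. The alkene is drawn trans, with the methyl group and the aldehyde group on opposite sides of C4-C5.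

As drawn, from left to right, this step is a 1,3-dipolar cycloaddition of an azide to an alkene.

The two reactants are methyl azide, `C[N:3]=[N+:8]=[N-:9]`, and an alkene that is also an aldehyde, `C/[CH:5]=[CH:4]/C=O`, and the product is `C[C@H:5]1[N:9]=[N:8][N:3](C)[C@@H:4]1C=O`. Two bonds form. N3-C4 joins the methyl-bearing nitrogen of the azide to the alkene carbon that bears the aldehyde group. N9-C5 joins the unsubstituted nitrogen of the azide to the alkene carbon that bears the methyl group. The azide thus adds across the alkene through its two outer nitrogens, and N8 stays between them. C4-C5 drops to a single bond, and N3-N8 drops to a single bond as well. N8-N9 is drawn as a double bond in the azide and again in the product. The product is a triazoline, with a five-membered ring that runs through N3, N8, N9, C5 and C4, and it is drawn with no formal charges. In that ring N3 still carries its methyl group, C5 its methyl group and C4 its aldehyde group, and both ring carbons are drawn with a defined configuration. At the saddle point the reacting atoms form a ring of five atoms, and the aldehyde's carbonyl group is s-trans to the reacting double bond beside it.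

Counted from the complex of the two partners, the energies are electronic, at B3LYP-D3(BJ)/def2-SVP in the gas phase; how far a bond has come is measured by the share made of its change in Wiberg bond order from end to end of the path. 20.4 kcal/mol is the barrier, -17.0 kcal/mol the reaction energy. The saddle point has N3-C4 at 2.13 Å (bond order 0.32) and N9-C5 at 2.05 Å (bond order 0.42). On the mean the two forming bonds have come 38% of their way at the saddle point; the 434 steps of its class computed alike show a median of 35%, eight of ten between 26% and 39%: this step lies at the upper edge of that span, within a point of its end. Cut in two at their median reaction energy, -21.0 kcal/mol, these steps part so: the more downhill half has its saddle points at a median of 34%, the other half at 37%: in this class the bonds have come less far at the saddle points of the more downhill steps; this step is of the less downhill half. Its class beside two others computed alike, in the order of their median reaction energies; each gives that median and the median of how far the bonds have come at the saddle points: 274 steps of the kind a retro-Diels-Alder loss of dinitrogen from a 3,6-dihydropyridazine to a diene: -31.5 kcal/mol, 38%; this step's own class, 434 steps: -21.0 kcal/mol, 35%; 508 steps of the kind a [1,5]-sigmatropic hydrogen shift: -3.4 kcal/mol, 49%. On a next step of this step's class allow for 9 points to either side of the class's median: eight of ten or more of its steps lie within that; less far the more downhill that next step is.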